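Faced with `[CH2:9]=[NH+:1][CH2-:2].CCC/[CH:4]=[CH:5]/C>>CCC[C@@H:4]1[CH2:2][NH:1][CH2:9][C@H:5]1C`, the forecaster reasoned that a dipole with no substituents would have frontier orbitals high in energy. Such a dipole should be an excellent nucleophile.

The step drawn here, read from left to right, is a 1,3-dipolar cycloaddition of an azomethine ylide to an alkene.

To be exact about who is who, partner A is `[CH2:9]=[NH+:1][CH2-:2]`, which bears N1, C2 and C9, and partner B is `C/[CH:5]=[CH:4]/CCC`, which bears C4 and C5. In the drawing N1 carries a hydrogen and a positive charge, C9 is doubly bonded to N1, and C2 carries the negative charge. C4 and C5 are joined by a double bond, with a propyl group on C4 and a methyl group on C5. Two bonds form, C9-C5 and C2-C4, and they close a five-membered ring of N1, C2, C4, C5 and C9 in the product `CCC[C@@H]1CNC[C@H]1C`.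

What do we need to ask from here? Three things: how high the barrier stands, how long the forming bonds are at the transition state, and what that transition state looks like.

The forecaster judged that alkyl groups alone would make partner B a poor electron acceptor. The barrier was expected to lie above that of a bare alkene and below that of a stabilized dipole. How long should the forming bonds be? The forecaster assumed a symmetric partner A. It reasoned that any difference between the bonds would come from partner B alone. It expected the propyl group on C4 to leave C2-C4 a bit longer than C9-C5. Both bonds should stay long. And the look of the transition state? The forecaster argued that pi bonds turning into sigma bonds would make the reaction strongly exothermic, so the transition state should resemble the reactants. It concluded that the transition state would be early.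

Now the calculation. Here the level is M06-2X/def2-TZVP//B3LYP-D3(BJ)/def2-SVP in the gas phase, energies are told in enthalpy and a barrier is measured from the separated molecules, save where something else is named.

What separates the two sides of the drawn step? The calculation gives a reaction energy of -63.3 kcal/mol between the separate, relaxed molecules of the two sides, in enthalpy at M06-2X/def2-TZVP//B3LYP-D3(BJ)/def2-SVP in the gas phase. Is one saddle point enough to join them? The saddle-point structure has a single imaginary frequency of 297i cm-1, and the path runs in one stage. How high is that saddle point? The step has a barrier of 3.5 kcal/mol above the separated molecules, in enthalpy at M06-2X/def2-TZVP//B3LYP-D3(BJ)/def2-SVP in the gas phase. The blind forecast of 13.5 kcal/mol for the barrier in enthalpy above the separated molecules at M06-2X/def2-TZVP//B3LYP-D3(BJ)/def2-SVP in the gas phase turned out 10.0 kcal/mol too high.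

What is paid to bend the partners into place, and what comes back? The electronic distortion energy of partner A at B3LYP-D3(BJ)/def2-SVP in the gas phase, 6.2 kcal/mol, and that of partner B, 5.8 kcal/mol, are about the same. Against that distortion stands an electronic interaction energy of -11.7 kcal/mol between the two distorted partners at the transition state at B3LYP-D3(BJ)/def2-SVP in the gas phase. Which frontier pairing has the narrower gap? The gap from the HOMO of partner B to the LUMO of partner A at B3LYP-D3(BJ)/def2-SVP, 6.7 eV, is larger than the gap from the HOMO of partner A to the LUMO of partner B at B3LYP-D3(BJ)/def2-SVP, 4.9 eV.

How long are the forming bonds at the saddle point? The optimised geometry has C9-C5 at 2.45 Å at the transition state. The forecast of 2.22 Å for C9-C5 turned out 0.23 Å too short. For the second new bond the same geometry has C2-C4 at 2.51 Å. The forecast of 2.29 Å for C2-C4 turned out 0.22 Å too short. C2-C4 at the transition state, 2.51 Å, is longer than C9-C5, 2.45 Å. For scale, the finished ring has C9-C5 at 1.56 Å at the product end of the path and C2-C4 at 1.55 Å.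

Lengths alone leave one question open, and answering it needs a measure of bonding. Bond orders are Wiberg bond orders in the IAO basis and charges are IAO charges, at B3LYP-D3(BJ)/def2-SVP. How much charge has crossed between the partners? Partner A has given up 0.10 e of charge at the transition state, and partner B has taken up 0.10 e of charge at the transition state. How far have the bonds come? The new bonds stand at C9-C5 with a bond order of 0.25 at the transition state and C2-C4 with a bond order of 0.25. The bonds inside the partners show C9-N1 with a bond order of 1.33, C5-C4 with a bond order of 1.65 and N1-C2 with a bond order of 1.34. On average the two forming bonds stand at 24% of their change in bond order. The blind forecast that the transition state would be early holds: this is an early transition state.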